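What does this step do, `C/C=[CH:6]\[CH2:8]/[CH:9]=[N:2]/N>>C/C=[CH:6]\[N:2](N)[CH:9]=[CH2:8]`, and how high is its barrier?

Let us begin with the groups on the reacting atoms, as drawn in the reactant. C9 carries one hydrogen and is double-bonded to N2, and N2 carries an amino group. C8 is a methylene carbon standing between C9 and C6. C6 carries one hydrogen and is double-bonded to a carbon outside the labelled set, and that carbon bears a methyl group.

Its class: steps of two public data sets, computed anew, in which bonds between the same elements form, break and change their order in the same pattern.

Now read the whole molecule. The reactant is an unbranched open chain of five carbons ending in two nitrogens, with one carbon-carbon double bond and one carbon-nitrogen double bond. Neither side of the reaction carries a formal charge.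

Next, compare the two sides atom by atom. One bond forms, one breaks, and two others change their order. C8-C6 breaks, and C6-N2 forms: C6 leaves the carbon it was bound to and attaches to the nitrogen, and it takes its double bond and the methyl-bearing carbon along. C8-C9 rises to a double bond. C9-N2 drops to a single bond. At the saddle point, C6, C8, C9 and N2 form a ring of four atoms.

No hydrogen changes its atom: C8 keeps two, and C6 and C9 keep one each. The nitrogen-nitrogen bond stays as drawn, and so does the double bond at C6.

What is new in the product, `[CH2:8]=[CH:9][N:2](N)/[CH:6]=C\C`, is a branch at N2, which now bears three groups: the amino group, a propenyl group through C6, and a vinyl group through C9, with C8 as its methylene end.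

Electronic energies in the gas phase, barriers from the minimum at the reactant end of the path; both levels on geometries from B3LYP-D3(BJ)/def2-SVP.

74.7 kcal/mol at M06-2X/def2-TZVP, 75.3 kcal/mol at ωB97M-V/def2-TZVP: this step's barrier moves by +0.6 kcal/mol between the two.

The 282 steps of its class computed alike show -0.1 kcal/mol in the median for that change, eight of ten between -0.8 kcal/mol and +1.0 kcal/mol: this step lies inside that span.

A small median move, -0.1 kcal/mol: what counts on a next step of this class computed alike is the allowance, 1.1 kcal/mol around the barrier at M06-2X/def2-TZVP with the median added: it held in eight of ten or more of these steps.

For this step too the sum came within the allowance: 74.6 kcal/mol, 0.7 kcal/mol from its barrier at ωB97M-V/def2-TZVP; without the median added the miss is 0.6 kcal/mol; this step is itself among the 282 steps counted.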